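`COC(=O)C[C:7]#[N+:6][S-:8].FC(F)[C:2]#[CH:9]`

Notes on this one, straight from the drawing. A methylene carrying a methyl ester sits right next to C7 of the first molecule, and a difluoromethyl group sits on C2 of the second: `COC(=O)C[C:7]#[N+:6][S-:8].FC(F)[C:2]#[CH:9]>>COC(=O)C[c:7]1[n:6][s:8][c:2](C(F)F)[cH:9]1`. As drawn, from left to right, this step is a 1,3-dipolar cycloaddition of a nitrile sulfide to an alkyne.

The nitrile sulfide is an open chain of three atoms, C7, N6 and S8, with a triple bond drawn between C7 and N6. The formal charges are plus on N6 and minus on S8. C7 is at one end of the chain and bears the methylene; beyond that comes the ester carbonyl carbon with its two oxygens and the methyl on the ester oxygen. S8 is at the other end and bears nothing else. The alkyne is a three-carbon molecule. C9 is the terminal carbon with one hydrogen, C2 is triple-bonded to it, and the carbon attached to C2 has two fluorines and one hydrogen.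

Two bonds form, each joining one end of the chain to one alkyne carbon. C7-C9 is the new bond between the carbon bearing the methylene and the carbon bearing hydrogen. S8-C2 is the new bond between sulfur and the carbon bearing the difluoromethyl group. C7-N6 and C9-C2 are drawn as triple bonds on the left and as ring bonds on the right.

The product has a new five-membered ring of three carbons, one nitrogen and one sulfur, and no formal charges are drawn. C7 bears the methylene of the ester side chain, C9 its hydrogen, and C2 the difluoromethyl group.

Gas phase, electronic energies, barriers from the separated molecules; the geometries come from B3LYP-D3(BJ)/def2-SVP. 2.5 kcal/mol at B3LYP-D3(BJ)/def2-SVP, 5.3 kcal/mol at B3LYP-D3(BJ)/def2-TZVP: this step's barrier moves by +2.8 kcal/mol between the two. The 298 steps of its class computed alike show +2.4 kcal/mol in the median for that change, eight of ten between +1.8 kcal/mol and +3.4 kcal/mol: this step lies inside that span. What to allow for on a next step of this class computed alike: 1.0 kcal/mol around the barrier at B3LYP-D3(BJ)/def2-SVP with the class's median added, as in eight of ten or more of these steps. On this step itself 2.5 kcal/mol with the median added gives 4.9 kcal/mol, 0.4 kcal/mol from the 5.3 kcal/mol at B3LYP-D3(BJ)/def2-TZVP: within that allowance.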